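`O=[S:6]1(=O)[CH2:1][CH:9]=[CH:4][C:5](c2cccc(C(F)(F)F)c2)=[CH:7][CH2:10]1`

Two bonds have to break, C1-S6 and C10-S6, and none has to form: `O=[S:6]1(=O)[CH2:1][CH:9]=[CH:4][C:5](c2cccc(C(F)(F)F)c2)=[CH:7][CH2:10]1>>O=[S:6]=O.FC(F)(F)c1cccc(/[C:5](=[CH:4]/[CH:9]=[CH2:1])[CH:7]=[CH2:10])c1`.

As drawn, from left to right, this step is a cheletropic loss of sulfur dioxide from a 2,7-dihydrothiepine 1,1-dioxide to a hexa-1,3,5-triene whose middle double bond is cis along the chain.

Note for later: the reactant is a seven-membered ring, and going round it from sulfur gives S6, C1, C9, C4, C5, C7, C10 and back to S6. S6 carries two oxygens, each drawn with a double bond, and its two carbon neighbours are C1 and C10. Both of those are methylene carbons with two hydrogens apiece. The ring's two double bonds are C9-C4 and C5-C7, joined through the single bond C4-C5. C4, C7 and C9 carry one hydrogen each. C5 is the one ring carbon with no hydrogen: it bears a phenyl ring, and that phenyl ring has a trifluoromethyl group meta to the point of attachment. Counted from C5, the path to C10 runs through C7 alone, and the path to C1 runs through C4 and C9.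

Across the step, S6 leaves as a separate molecule, bound to its two oxygens alone. C1-C9 rises to a double bond, C4-C5 rises to a double bond, and C7-C10 rises to a double bond. C9-C4 drops to a single bond, and C5-C7 drops to a single bond. What remains is an open chain of six carbons with methylene ends at C1 and C10.

The two barriers are taken from the reactant at its lowest located minimum; one level serves throughout, B3LYP-D3(BJ)/def2-SVP in the gas phase, for geometries and harmonic frequencies too; in this class one molecule passes through the saddle point. At absolute zero the vibrations still hold energy, the zero-point energy; its change up to the saddle point corrects the electronic barrier. This step has an electronic barrier of 20.2 kcal/mol; with zero-point energy it stands at 17.4 kcal/mol: a correction of -2.8 kcal/mol. -2.7 kcal/mol is the median correction over 109 of the class's steps, and -3.0 kcal/mol to -2.5 kcal/mol holds four in five of them; the step told here lies inside that range. With 2.7 kcal/mol taken off, the electronic barrier met the barrier with zero-point energy within 0.3 kcal/mol in at least four of five counted steps; the same serves for a further step of the class. The rule's answer for this step is 17.5 kcal/mol, the calculated barrier 17.4 kcal/mol; they part by 0.1 kcal/mol: inside the margin.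

How often such an estimate holds was counted on some computed cases of the class; for further cases it may hold less often.

B3LYP-D3(BJ)/def2-SVP puts this step's electronic barrier too low: on the same geometries ωB97M-V/def2-TZVP gives 37.4 kcal/mol.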